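For the step `CC(C)(C1CC1)[C:3]#[CH:5].C1CO[BH:2]O1>>CC(C)(C1CC1)/[CH:3]=[CH:5]/[B:2]1OCCO1`, what barrier and reaction energy does each level of theory give when the structures come from B3LYP-D3(BJ)/def2-SVP, and how far does each barrier stand from the value at that level?

Two bonds have to be made and one broken: C5-B2 forms, C3-H2 forms and B2-H2 breaks. C5 is the terminal alkyne carbon and carries one hydrogen. C3, the inner alkyne carbon, is bonded to a quaternary carbon that bears two methyl groups and a cyclopropyl ring. B2 stands in a five-membered ring with two oxygen atoms and two methylene carbons, and it carries H2. In the product, B2 is bonded to C5, the former H2 is bonded to C3, and the five-membered ring is still whole. As drawn, from left to right, this step is a hydroboration of an alkyne by a free monomeric borane, boron and hydrogen adding to one side over four centres.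

The saddle point and the minima on both sides were optimised at B3LYP-D3(BJ)/def2-SVP, and every other level named below is a single point on those structures. Two questions are open. How high is the saddle point above the separated molecules at each level? And how far does each barrier stand from the value at the geometry's own level?

Here the level is B3LYP-D3(BJ)/def2-SVP in the gas phase, energies are told in electronic energy and a barrier is measured from the separated molecules, save where something else is named. The geometry's own level comes at the start, and for this step the calculation gives a barrier of 29.5 kcal/mol above the separated molecules, in electronic energy at B3LYP-D3(BJ)/def2-SVP in the gas phase. The step as a whole has a reaction energy of -51.8 kcal/mol between the separate, relaxed molecules of the two sides, in electronic energy at B3LYP-D3(BJ)/def2-SVP in the gas phase.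

Now one change at a time. The functional stays and the basis set changes in the single point at B3LYP-D3(BJ)/def2-TZVP. That single point yields a barrier of 34.5 kcal/mol above the separated molecules, in electronic energy at B3LYP-D3(BJ)/def2-TZVP//B3LYP-D3(BJ)/def2-SVP in the gas phase. For the whole step it yields a reaction energy of -47.0 kcal/mol between the separate, relaxed molecules of the two sides, in electronic energy at B3LYP-D3(BJ)/def2-TZVP//B3LYP-D3(BJ)/def2-SVP in the gas phase. With B3LYP-D3(BJ)/def2-SVP as the reference, B3LYP-D3(BJ)/def2-TZVP//B3LYP-D3(BJ)/def2-SVP gives a barrier, counted from the separated molecules, that is 5.0 kcal/mol higher, in electronic energy in the gas phase.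

The next single point keeps the basis set of the optimisation and changes the functional. Here the saddle point of this step stands at a barrier of 23.1 kcal/mol above the separated molecules, in electronic energy at PBE0-D3(BJ)/def2-SVP//B3LYP-D3(BJ)/def2-SVP in the gas phase. Reactant pair and product are separated by a reaction energy of -56.3 kcal/mol between the separate, relaxed molecules of the two sides, in electronic energy at PBE0-D3(BJ)/def2-SVP//B3LYP-D3(BJ)/def2-SVP in the gas phase. With B3LYP-D3(BJ)/def2-SVP as the reference, PBE0-D3(BJ)/def2-SVP//B3LYP-D3(BJ)/def2-SVP gives a barrier, counted from the separated molecules, that is 6.4 kcal/mol lower, in electronic energy in the gas phase.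

Functional and basis set change at once at M06-2X/def2-TZVP. The single point there comes to a barrier of 32.6 kcal/mol above the separated molecules, in electronic energy at M06-2X/def2-TZVP//B3LYP-D3(BJ)/def2-SVP in the gas phase. Its counterpart for the whole step is a reaction energy of -45.9 kcal/mol between the separate, relaxed molecules of the two sides, in electronic energy at M06-2X/def2-TZVP//B3LYP-D3(BJ)/def2-SVP in the gas phase. With B3LYP-D3(BJ)/def2-SVP as the reference, M06-2X/def2-TZVP//B3LYP-D3(BJ)/def2-SVP gives a barrier, counted from the separated molecules, that is 3.1 kcal/mol higher, in electronic energy in the gas phase.

One functional remains, and it comes with two basis sets, as ωB97X-D/def2-TZVP and ωB97X-D/6-311+G(d,p). The first of that pair is the one to take next, with a barrier of 31.8 kcal/mol above the separated molecules, in electronic energy at ωB97X-D/def2-TZVP//B3LYP-D3(BJ)/def2-SVP in the gas phase. Across the whole step stands a reaction energy of -49.3 kcal/mol between the separate, relaxed molecules of the two sides, in electronic energy at ωB97X-D/def2-TZVP//B3LYP-D3(BJ)/def2-SVP in the gas phase. With B3LYP-D3(BJ)/def2-SVP as the reference, ωB97X-D/def2-TZVP//B3LYP-D3(BJ)/def2-SVP gives a barrier, counted from the separated molecules, that is 2.3 kcal/mol higher, in electronic energy in the gas phase.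

The remaining basis set closes the round, with a barrier of 31.2 kcal/mol above the separated molecules, in electronic energy at ωB97X-D/6-311+G(d,p)//B3LYP-D3(BJ)/def2-SVP in the gas phase. The reactant pair and the product stand at a reaction energy of -50.0 kcal/mol between the separate, relaxed molecules of the two sides, in electronic energy at ωB97X-D/6-311+G(d,p)//B3LYP-D3(BJ)/def2-SVP in the gas phase. With B3LYP-D3(BJ)/def2-SVP as the reference, ωB97X-D/6-311+G(d,p)//B3LYP-D3(BJ)/def2-SVP gives a barrier, counted from the separated molecules, that is 1.7 kcal/mol higher, in electronic energy in the gas phase.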